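Notes to self, the step as drawn: `CNC(=O)[C@@H]1C[C@@H:1]2[CH:6]=[N:3][C@H:7]1[N:4]=[N:5]2>>CNC(=O)[C@@H]1C[CH:1]=[CH:6][N:3]=[CH:7]1.[N:5]#[N:4]`. C7 carries one hydrogen, and its carbon neighbour in the ring holds the amide group, whose nitrogen bears a methyl. C1 also carries one hydrogen, and its carbon neighbours are the ring methylene and C6.

As drawn, from left to right, this step is a retro-Diels-Alder loss of dinitrogen from the bicyclic adduct of an azine and an alkene.

The reactant has C1 and C7 as bridgeheads, linked by three bridges of two atoms each: C6 and N3, double-bonded to each other; N4 and N5, also double-bonded to each other; and the methylene with the amide-bearing carbon. The right side holds two molecules. One is dinitrogen, made of N4 and N5, with N5-N4 a triple bond where the reactant has a double bond. The other is a single ring of six atoms, running C1, C6, N3, C7, the amide-bearing carbon, the methylene. Two bonds break: C1-N5 and N4-C7. C1-C6 rises to a double bond, C7-N3 rises to a double bond, and N3-C6 drops to a single bond. Every bond of the product side joins atoms that are already neighbours in the reactant.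

The energies are electronic, in the gas phase; by reaction energy is meant the difference between the separate, relaxed molecules of the two sides; the two levels differ in how the energy is computed, not in the structures: the geometries are those of B3LYP-D3(BJ)/def2-SVP. For this step the calculation gives a reaction energy of -29.7 kcal/mol at B3LYP-D3(BJ)/def2-SVP and of -33.4 kcal/mol at ωB97M-V/def2-TZVP, a shift of -3.7 kcal/mol. Among the 538 steps counted for this class, the median shift is -3.1 kcal/mol and eight of ten fall between -3.6 kcal/mol and -2.4 kcal/mol; among those counted, this step lies under that span. As to a further step of the class, the estimate of the reaction energy at ωB97M-V/def2-TZVP is the value at B3LYP-D3(BJ)/def2-SVP less 3.1 kcal/mol, allowing 0.7 kcal/mol (how far that span reaches from its median); the margin is on the shift between the two levels alone, not on how accurate either level is. Worked on this step, -29.7 kcal/mol less 3.1 kcal/mol makes -32.8 kcal/mol, where ωB97M-V/def2-TZVP gives -33.4 kcal/mol, 0.6 kcal/mol away, inside the margin; a step beyond the span's end nearer the median can still lie inside the margin, which is the span's longer side.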